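At the saddle point of `c1csc([C:3]#[N+:6][O-:4])c1.C[C:2](C=O)=[CH2:1]>>C[C@:2]1(C=O)[O:4][N:6]=[C:3](c2cccs2)[CH2:1]1`, the ring of the reacting atoms has five members: C1, C2, O4, N6 and C3. As drawn, from left to right, this step is a 1,3-dipolar cycloaddition of a nitrile oxide to an alkene.

What do the structures show? In the first molecule, C3 carries the thiophene ring and is triple-bonded to N6, and N6 bears O4. In the second, C1 is a methylene end double-bonded to C2, and C2 carries a methyl group and a formyl group. Two bonds form, C3-C1 and O4-C2, the C1-C2 double bond drops to a single bond, and the C3-N6 triple bond drops to a double bond. The transition state is s-cis: the oxygen of the carbonyl group on C2 lies on the same side of its bond to C2 as the double bond C1-C2.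

Where do the structures of the path come from? The saddle point and the minima on both sides were optimised at B3LYP-D3(BJ)/def2-SVP, and each other level is a single point on those geometries. That leaves three questions open. How high is the barrier at each level? What reaction energy does each level give? How large is each shift against the geometry's own level?

Unless something else is named, an energy here is an electronic energy at B3LYP-D3(BJ)/def2-SVP in the gas phase and a barrier is counted from the separated molecules.

Take the barrier. The calculation starts from a 7.3 kcal/mol barrier at B3LYP-D3(BJ)/def2-SVP in the gas phase, in electronic energy, above the separated molecules. Next comes a 10.3 kcal/mol barrier at B3LYP-D3(BJ)/def2-TZVP//B3LYP-D3(BJ)/def2-SVP in the gas phase, in electronic energy, above the separated molecules. The following pair of levels opens with a 7.7 kcal/mol barrier at PBE0-D3(BJ)/def2-SVP//B3LYP-D3(BJ)/def2-SVP in the gas phase, in electronic energy, above the separated molecules. Its partner gives a 10.1 kcal/mol barrier at PBE0-D3(BJ)/def2-TZVP//B3LYP-D3(BJ)/def2-SVP in the gas phase, in electronic energy, above the separated molecules. The remaining two levels share a basis set. One of them yields a 13.0 kcal/mol barrier at M06-2X/6-311+G(d,p)//B3LYP-D3(BJ)/def2-SVP in the gas phase, in electronic energy, above the separated molecules. The other yields a 12.7 kcal/mol barrier at ωB97X-D/6-311+G(d,p)//B3LYP-D3(BJ)/def2-SVP in the gas phase, in electronic energy, above the separated molecules.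

Now the reaction energies, for the closed ring of the product against the two starting molecules. The geometry's own level has a reaction energy of -40.5 kcal/mol at B3LYP-D3(BJ)/def2-SVP in the gas phase, in electronic energy, between the separate, relaxed molecules of the two sides. Next stands a reaction energy of -36.5 kcal/mol at B3LYP-D3(BJ)/def2-TZVP//B3LYP-D3(BJ)/def2-SVP in the gas phase, in electronic energy, between the separate, relaxed molecules of the two sides. The second pair begins with a reaction energy of -47.3 kcal/mol at PBE0-D3(BJ)/def2-SVP//B3LYP-D3(BJ)/def2-SVP in the gas phase, in electronic energy, between the separate, relaxed molecules of the two sides. Its partner has a reaction energy of -44.8 kcal/mol at PBE0-D3(BJ)/def2-TZVP//B3LYP-D3(BJ)/def2-SVP in the gas phase, in electronic energy, between the separate, relaxed molecules of the two sides. The shared basis set brings a reaction energy of -47.3 kcal/mol at M06-2X/6-311+G(d,p)//B3LYP-D3(BJ)/def2-SVP in the gas phase, in electronic energy, between the separate, relaxed molecules of the two sides. The last entry is a reaction energy of -45.5 kcal/mol at ωB97X-D/6-311+G(d,p)//B3LYP-D3(BJ)/def2-SVP in the gas phase, in electronic energy, between the separate, relaxed molecules of the two sides.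

What remains is the size of each shift in the barrier, level by level and in the same order. From B3LYP-D3(BJ)/def2-SVP to B3LYP-D3(BJ)/def2-TZVP//B3LYP-D3(BJ)/def2-SVP the barrier, counted from the separated molecules, rises by 3.0 kcal/mol; both barriers are in electronic energy in the gas phase. From B3LYP-D3(BJ)/def2-SVP to PBE0-D3(BJ)/def2-SVP//B3LYP-D3(BJ)/def2-SVP the barrier, counted from the separated molecules, moves by 0.4 kcal/mol: the two values count as about the same; both barriers are in electronic energy in the gas phase. From B3LYP-D3(BJ)/def2-SVP to PBE0-D3(BJ)/def2-TZVP//B3LYP-D3(BJ)/def2-SVP the barrier, counted from the separated molecules, rises by 2.8 kcal/mol; both barriers are in electronic energy in the gas phase. From B3LYP-D3(BJ)/def2-SVP to M06-2X/6-311+G(d,p)//B3LYP-D3(BJ)/def2-SVP the barrier, counted from the separated molecules, rises by 5.7 kcal/mol; both barriers are in electronic energy in the gas phase. From B3LYP-D3(BJ)/def2-SVP to ωB97X-D/6-311+G(d,p)//B3LYP-D3(BJ)/def2-SVP the barrier, counted from the separated molecules, rises by 5.4 kcal/mol; both barriers are in electronic energy in the gas phase.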